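At the reactant end of the path stand two molecules, and the reaction as drawn is `C[C@H](N)/[N+:9]([O-:1])=[N:7]/C.[H][H]>>CC(N)[N:9]([OH:1])[NH:7]C`. One of them is dihydrogen, with Ha bonded to Hb and to nothing else. In the other, N9 carries O1, N7 and a stereogenic carbon that bears a methyl group and an amino group, while N7 carries a methyl group of its own. As drawn, N9 has a formal positive charge, O1 has a formal negative charge, and a double bond joins N9 and N7.

The product side of the drawing shows which bonds are at stake. Ha is attached to N7 and Hb to O1, so two bonds form, N7-Ha and O1-Hb, and one breaks, Hb-Ha. N9-N7 drops to a single bond, and the formal charges on N9 and O1 are gone from the drawing. The methyl group on N7 and the carbon on N9 stay attached as drawn. N7 and O1 are both joined to N9, so the chain O1, N9, N7 is bridged by the two hydrogens, and at the transition state the reacting atoms form a ring of five atoms.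

The drawing leaves open how high the path climbs, where its summit lies and how the bonds at Ha and Hb change relative to each other. Energies and bond orders now come in. Unless something else is named, an energy here is an electronic energy at B3LYP-D3(BJ)/def2-SVP in the gas phase, and a barrier is counted from the complex of the two partners. Charges are IAO charges and bond orders are Wiberg bond orders in the IAO basis.

Start with Ha and Hb and their two partners-to-be, N7 and O1. 4% into the stretch of the path in which the bonds change, the electronic energy at B3LYP-D3(BJ)/def2-SVP in the gas phase stands at 18.2 kcal/mol above the complex of the two partners; N7-Ha is 2.08 Å long (bond order 0.05), O1-Hb is 1.87 Å long (0.07), Hb-Ha is 0.79 Å long (0.92).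

Where along the path does the transition state lie? The transition state lies at 61% of the stretch of the path in which the bonds change, and judged by how far the bond changes have come, the transition state is central. The height of that saddle point is the next matter. The calculation gives a 41.9 kcal/mol barrier in electronic energy above the complex of the two partners at B3LYP-D3(BJ)/def2-SVP in the gas phase. Beside it stands a 43.6 kcal/mol barrier in electronic energy above the complex of the two partners at ωB97M-V/def2-TZVP//B3LYP-D3(BJ)/def2-SVP in the gas phase.

Do Hb-Ha and N7-Ha change in turn or in concert? Along the path Hb-Ha and N7-Ha change together. Along the path the bonds change in one stage. At the saddle point itself, Hb-Ha and O1-Hb are about equally far along at the transition state. For the three bonds at Ha and Hb, Hb-Ha reaches half of its change at 61% of the stretch of the path in which the bonds change, O1-Hb reaches half of its change at 62% of that stretch, and N7-Ha reaches half of its change at 66% of that stretch.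

Beyond the saddle point, the bond to watch is Hb-Ha. 72% into the stretch of the path in which the bonds change, the electronic energy at B3LYP-D3(BJ)/def2-SVP in the gas phase stands at 38.9 kcal/mol above the complex of the two partners; N7-Ha is 1.43 Å long (bond order 0.54), O1-Hb is 1.25 Å long (0.57), Hb-Ha is 1.16 Å long (0.31). At 72% of that stretch the path is not yet at its end: the energy there lies 48.9 kcal/mol above the minimum at the product end of the path. The calculation gives a reaction energy in electronic energy between the minima at the two ends of the path at B3LYP-D3(BJ)/def2-SVP in the gas phase that comes to -10.0 kcal/mol.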